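What barrier and what transition state belong to the step `O=[c:5]1[o:4][n:8][c:9](-[c:3]2ccccc2C2CCCC2)[o:1]1>>O=[C:5]=[O:4].c1cc[c:3]([N:8]=[C:9]=[O:1])c(C2CCCC2)c1`?

The forecaster could see the structures, the bonds that change, the level and the medium, and it could see no number of the calculation. The step drawn here, read from left to right, is a loss of carbon dioxide from a dioxazolone to an isocyanate (the Lossen type). As drawn, the reactant has a five-membered ring made of C5, O4, N8, C9 and O1, with an exocyclic carbonyl oxygen on C5. C9 carries the aryl ring through C3, and a cyclopentyl group stands on the ring carbon next to C3. C3-N8 forms, and C3-C9, N8-O4 and C5-O1 break. The aryl carbon therefore moves from C9 to N8, and C5 leaves with O4 as carbon dioxide.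

The forecaster reasoned that the double bonds of carbon dioxide and of the isocyanate would make the step strongly exothermic. It expected the transition state to come before the midpoint in most coordinates on that account. The forecaster judged N8-O4 the weakest link of the ring, and it expected the stretching of that bond to lead the motion. The forecaster expected the aryl shift to lag, with C3 only starting to lean toward N8 in a bridged arrangement. C3-C9 should stay close to its length in the reactant at the transition state, while N8-O4 should by then be stretched open. The forecaster argued that N8-O4 had to be substantially broken before the migration delivered its stabilisation, and it inferred its barrier from that cost. The forecaster concluded that the advanced cleavage of N8-O4 made the transition state central.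

Now the calculation. Unless something else is named, an energy here is an electronic energy at ωB97M-V/def2-TZVP on geometries from B3LYP-D3(BJ)/def2-SVP in the gas phase, and a barrier is counted from the minimum at the reactant end of the path. The calculation gives a 40.4 kcal/mol barrier in electronic energy above the minimum at the reactant end of the path at ωB97M-V/def2-TZVP//B3LYP-D3(BJ)/def2-SVP in the gas phase. The blind forecast of 33.0 kcal/mol for the barrier in electronic energy above the minimum at the reactant end of the path at ωB97M-V/def2-TZVP//B3LYP-D3(BJ)/def2-SVP in the gas phase was 7.4 kcal/mol too low. The same path ends with a reaction energy in electronic energy between the minima at the two ends of the path at ωB97M-V/def2-TZVP//B3LYP-D3(BJ)/def2-SVP in the gas phase that comes to -44.7 kcal/mol.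

Next comes the geometry. The bond to the aryl ring shows C3-C9 at 1.47 Å at the reactant end of the path and then C3-C9 at 1.53 Å at the transition state. The forecast of 1.62 Å for C3-C9 was 0.09 Å too long, which counts as a hit. The weak link of the drawing, the ring bond between nitrogen and oxygen, shows N8-O4 at 1.40 Å at the reactant end of the path and then N8-O4 at 1.96 Å at the transition state. For this bond, the forecast of 1.95 Å for N8-O4 was 0.01 Å too short, which counts as a hit. The ring bond that goes with the departing carbon dioxide runs from C5-O1 at 1.38 Å at the reactant end of the path to C5-O1 at 2.01 Å at the transition state. The forming bond stands at C3-N8 at 2.14 Å, against C3-N8 at 1.39 Å at the product end of the path.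

What remains is the look of the transition state. Charges are IAO charges and bond orders are Wiberg bond orders in the IAO basis, at B3LYP-D3(BJ)/def2-SVP. For the ring oxygens, the optimised structures give a charge of -0.30 e on O1 at the reactant end of the path and then a charge of -0.45 e on O1 at the transition state. The second oxygen carries a charge of -0.21 e on O4 at the reactant end of the path and then a charge of -0.32 e on O4 at the transition state. Among the bonds that break, the bond order of C3-C9 at the transition state, 0.84, is larger than that of N8-O4, 0.34, and the bond order of N8-O4 at the transition state, 0.34, is larger than that of C5-O1, 0.26. Along the path the bonds change in one stage. C3-N8 stands at 17% of its change in bond order at the transition state, and C3-C9 stands at 22% of its change in bond order. N8-O4 stands at 66% of its change in bond order, and C5-O1 stands at 74% of its change in bond order. The forecaster's guess that N8-O4 would lead does not hold on this measure: that bond is ahead of the aryl shift, but behind C5-O1. The four forming and breaking bonds have made 45% of their change in bond order on average. The blind forecast that the transition state would be central holds: this is a central transition state.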